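At the reactant end of the path, every bond still stands as on the left of the reaction: `CC(=O)[N-:4][N+:5](C)=[CH2:6].CO/[CH:8]=[CH:1]/C>>CO[C@@H:8]1[CH2:6][N:5](C)[N:4](C(C)=O)[C@H:1]1C`. The step drawn here, read from left to right, is a 1,3-dipolar cycloaddition of an azomethine imine to an alkene. The azomethine imine is `CC(=O)[N-:4][N+:5](C)=[CH2:6]`, and its three-atom unit runs N4, N5, C6. N4 is one end of that unit: it carries the formal negative charge and bears an acetyl group, attached through the carbonyl carbon, so a carbonyl group stands directly next to this nitrogen. N5 is the central atom: it carries the formal positive charge, bears a methyl group and is doubly bonded to C6. C6, the other end, is a methylene carbon with two hydrogens and no substituent. The alkene is `CO/[CH:8]=[CH:1]/C`, whose double bond joins C8 and C1. C8 bears a methoxy group, attached through oxygen, and one hydrogen. C1 bears a methyl group and one hydrogen. As drawn, the methoxy and methyl groups stand trans across the double bond.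

Two bonds form between the partners. C6-C8 forms between the methylene carbon and the carbon that bears the methoxy group. N4-C1 forms between the acetyl-bearing nitrogen and the carbon that bears the methyl group. In the same step, C6-N5 drops to a single bond, and C8-C1 drops to a single bond. N5 stays joined to C6 and to N4, and C8 stays joined to C1, so neither partner comes apart, and no hydrogen moves from one atom to another. C6 and N4 are the two ends of the three-atom unit and C8 and C1 are neighbours, so a ring closes. The product is `CO[C@@H:8]1[CH2:6][N:5](C)[N:4](C(C)=O)[C@H:1]1C`, a five-membered ring of three carbons and two nitrogens, in the sequence C8, C6, N5, N4, C1. All its substituents come unchanged from the partners: methoxy on C8, methyl on C1, acetyl on N4 and methyl on N5, while C6 is a ring methylene. The formal charges of the two nitrogens are gone in the product, and C8 and C1 are drawn as stereocentres. The transition state between these two ends has the exo shape. Endo and exo go by the alkene's methyl group here, and not by its ether group.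

Energies are electronic, at B3LYP-D3(BJ)/def2-SVP in the gas phase, counted from the complex of the two partners; how far a bond has come means the share made of its change in Wiberg bond order between the path's two ends. 10.6 kcal/mol is the barrier, -38.0 kcal/mol the reaction energy. The saddle point in numbers: C6-C8 2.18 Å (bond order 0.37) and N4-C1 2.27 Å (bond order 0.28). There the two forming bonds have come 33% of their way on the mean; in its class, 120 steps computed alike, the median is 31% and eight of ten lie between 27% and 34%: this step lies at the upper edge of that span, within a point of its end. These steps split at their median reaction energy, -37.5 kcal/mol: the more downhill half has its saddle points at a median of 31%, the other half at 32%: within a point of each other: in this class the two halves do not part; this step is of the more downhill half. Three classes, computed alike and ordered by their median reaction energies, each with that median and, behind it, the median of how far the bonds have come at its saddle points: this step's class, 120 steps: -37.5 kcal/mol, 31%; a [2+2] cycloaddition of two ketenes to a 4-alkylidene beta-lactone (the diketene type), 251 steps: -30.8 kcal/mol, 33%; a 1,5-shift of an acyl group between the two oxygens of an enol ester of a 1,3-dicarbonyl compound, 73 steps: +0.3 kcal/mol, 50%. Within 4 points of the median of this step's class: there lie eight of ten or more of its steps, and so much a next step of the class has to allow for.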